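The question is what happens to the barrier and the transition state of the ring closure between the ketene `C[C:8](=[O:6])[C:1](=[C:5]=[O:2])c1cccnc1` and the alkyne `[CH:3]#[C:4]OC` when the 3-pyridyl group on C1 is exchanged for a dimethoxymethyl group, as in `COC(OC)[C:1](=[C:5]=[O:2])[C:8](C)=[O:6]`. The two reactions are called the 3-pyridyl member and the dimethoxymethyl member. In both ketenes, C1 carries the varied group and is bonded to C5, the ketene carbon, and to C8, which bears a methyl group and O6. In the alkyne, C4 carries the methoxy group and C3 a hydrogen. The new bonds are O6-C4 and C5-C3. The products `CO[c:4]1[cH:3][c:5](=[O:2])[c:1](-c2cccnc2)[c:8](C)[o:6]1` and `CO[c:4]1[cH:3][c:5](=[O:2])[c:1](C(OC)OC)[c:8](C)[o:6]1` each have a six-membered ring. C1 gains no new bond, and the varied group stands next to C5, which gains one.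

The forecaster reasoned that C3 would attack C5 and that negative charge would gather at C1. It reasoned that the 3-pyridyl ring could delocalize that charge and make C5 more electrophilic. The forecaster thought the dimethoxymethyl group would help through the inductive pull of its two oxygens and would offer no conjugation. The forecaster concluded that the 3-pyridyl member would have the lower barrier. The forecaster guessed a size for the gap as well.

What follows is electronic energy at ωB97M-V/def2-TZVP on geometries from B3LYP-D3(BJ)/def2-SVP in the gas phase wherever nothing else is named, with each barrier counted from the separated molecules. On the order of the two members, the blind forecast that the 3-pyridyl member would have the lower barrier holds: the barrier in electronic energy above the separated molecules at ωB97M-V/def2-TZVP//B3LYP-D3(BJ)/def2-SVP in the gas phase for the dimethoxymethyl member, 13.2 kcal/mol, is higher than that for the 3-pyridyl member, 11.0 kcal/mol. For the size of the effect, the barrier in electronic energy above the separated molecules at ωB97M-V/def2-TZVP//B3LYP-D3(BJ)/def2-SVP in the gas phase of the dimethoxymethyl member lies 2.2 kcal/mol above that of the 3-pyridyl member. The blind forecast of 1.5 kcal/mol for the gap by which the 3-pyridyl member would lie below the other, both barriers taken in electronic energy above the separated molecules at ωB97M-V/def2-TZVP//B3LYP-D3(BJ)/def2-SVP in the gas phase, came out 0.7 kcal/mol too small, which counts as a hit.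

Now to the two transition states, bond by bond. The bond orders are of Wiberg's kind, in the IAO basis and the charges are IAO charges, at B3LYP-D3(BJ)/def2-SVP. C1 stands next to C5. How far has C5-C3 come in each member? The share of its change in bond order that C5-C3 has made at the transition state of the 3-pyridyl member, 26%, is smaller than that at the transition state of the dimethoxymethyl member, 32%. And how do the two new bonds stand to each other within each member? At the transition state of the 3-pyridyl member, C5-C3 is further along than O6-C4, and C5-C3 is further along than O6-C4 at the transition state of the dimethoxymethyl member. For O6-C4 and the reacting atoms, the two members are about the same in the share of its change in bond order that O6-C4 has made, the charge on O6, the charge on C5, the charge on C4 and the charge on C3, all at the transition state. As for the place on the path, the transition state is early in both members.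

Where does the step end? At the products, the reaction energy in electronic energy between the separate, relaxed molecules of the two sides at ωB97M-V/def2-TZVP//B3LYP-D3(BJ)/def2-SVP in the gas phase for the 3-pyridyl member, -73.0 kcal/mol, is lower than that for the dimethoxymethyl member, -71.7 kcal/mol. Back at the barriers, the barrier in electronic energy above the separated molecules at B3LYP-D3(BJ)/def2-SVP in the gas phase for the 3-pyridyl member, 5.6 kcal/mol, and that for the dimethoxymethyl member, 6.3 kcal/mol, are about the same.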